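Let's begin with the ring of six reacting atoms in which the bonds change; you find it in the reaction as drawn: `CO[C:4]([CH:5]=[CH2:6])=[CH2:3].C[C:9](c1ccccc1)=[S:1]>>CO[C:4]1=[CH:5][CH2:6][C@@:9](C)(c2ccccc2)[S:1][CH2:3]1`. Walk round it with me: S1, C3, C4, C5, C6, C9, and back to S1. Four of these atoms are the carbon chain of the molecule on the left, C3, C4, C5 and C6, with a methoxy group on C4. The remaining two, C9 and S1, come from its partner, where C9 also carries a methyl group and a phenyl ring. The step drawn here, read from left to right, is a hetero-Diels-Alder reaction of a diene with a thiocarbonyl compound.

Which bonds change? Two bonds form: C6-C9 closes on one side of the ring, and C3-S1 closes on the other. C9-S1 drops to a single bond. C4-C3 drops to a single bond. C6-C5 drops to a single bond as well. C5-C4 rises to a double bond. The transition state of this path is exo, with phenyl as the reference group.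

Now for your real question: how high is the barrier? And is it one number, or several? A single saddle point can be quoted in several ways, so you must say which way you mean. Here the level is ωB97M-V/def2-TZVP//B3LYP-D3(BJ)/def2-SVP in the gas phase, energies are told in electronic energy and a barrier is measured from the separated molecules, save where something else is named. The calculation gives a barrier of 15.1 kcal/mol at ωB97M-V/def2-TZVP//B3LYP-D3(BJ)/def2-SVP in the gas phase, in electronic energy, above the separated molecules.

What happens if you keep the structures and change only the method that assigns them an energy? Keeping the structures of the saddle point and of the minima on both sides as B3LYP-D3(BJ)/def2-SVP gave them, the barrier in electronic energy above the separated molecules in the gas phase is 8.7 kcal/mol at B3LYP-D3(BJ)/def2-SVP, 20.1 kcal/mol at B3LYP/6-31G(d), 8.8 kcal/mol at B3LYP-D3(BJ)/6-31G(d), 16.4 kcal/mol at ωB97X-D/def2-TZVP and 15.1 kcal/mol at ωB97M-V/def2-TZVP. Now lay these values one at a time against the level that produced the geometries. To start, from B3LYP-D3(BJ)/def2-SVP to B3LYP/6-31G(d)//B3LYP-D3(BJ)/def2-SVP the barrier, counted from the separated molecules, rises by 11.4 kcal/mol; both barriers are in electronic energy in the gas phase. Next in line, from B3LYP-D3(BJ)/def2-SVP to B3LYP-D3(BJ)/6-31G(d)//B3LYP-D3(BJ)/def2-SVP the barrier, counted from the separated molecules, moves by 0.1 kcal/mol: the two values count as about the same; both barriers are in electronic energy in the gas phase. For the third comparison, from B3LYP-D3(BJ)/def2-SVP to ωB97X-D/def2-TZVP//B3LYP-D3(BJ)/def2-SVP the barrier, counted from the separated molecules, rises by 7.7 kcal/mol; both barriers are in electronic energy in the gas phase.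

What does a surrounding continuum do to the number? Take one solvent and two models of it. With the one model, going from the gas phase to a conductor-like polarizable continuum model of toluene at B3LYP-D3(BJ)/def2-SVP, in electronic energy, moves the barrier, counted from the separated molecules, by 0.3 kcal/mol: the two values count as about the same. With the other, going from the gas phase to the SMD (solvation model based on density) continuum model of toluene at B3LYP-D3(BJ)/def2-SVP, in electronic energy, moves the barrier, counted from the separated molecules, by 0.9 kcal/mol: the two values count as about the same. Turn to a second solvent, and going from the gas phase to a conductor-like polarizable continuum model of acetonitrile at B3LYP-D3(BJ)/def2-SVP, in electronic energy, moves the barrier, counted from the separated molecules, by 0.7 kcal/mol: the two values count as about the same. Its other model tells you that going from the gas phase to the SMD (solvation model based on density) continuum model of acetonitrile at B3LYP-D3(BJ)/def2-SVP, in electronic energy, moves the barrier, counted from the separated molecules, by 0.7 kcal/mol: the two values count as about the same.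

Where does the step lead? It leads to the closed ring `COC1=CC[C@@](C)(c2ccccc2)SC1`. The path ends with a -18.3 kcal/mol reaction energy at B3LYP-D3(BJ)/def2-SVP in the gas phase, in electronic energy, between the minima at the two ends of the path. It also ends with a -24.2 kcal/mol reaction energy at ωB97M-V/def2-TZVP//B3LYP-D3(BJ)/def2-SVP in the gas phase, in electronic energy, between the minima at the two ends of the path.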